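`[CH2:1]=[N+:7]=[N-:8].COC(=O)c1ccc([C:5]#[CH:2])cc1>>COC(=O)c1ccc([C:5]2=[CH:2][CH2:1][N:7]=[N:8]2)cc1`

`[CH2:1]=[N+:7]=[N-:8].c1coc([C:5]#[CH:2])n1>>c1coc([C:5]2=[CH:2][CH2:1][N:7]=[N:8]2)n1`

The two reactions drawn here belong to one class: read from left to right, each is a 1,3-dipolar cycloaddition of a diazo compound to an alkyne.

One swap separates the two drawings: the group on C5. The 4-(methoxycarbonyl)phenyl member carries a benzene ring there, joined to C5 through one ring carbon, with a methyl ester on the para carbon. The oxazol-2-yl member carries a five-membered ring of three carbons, one oxygen and one nitrogen, joined to C5 through the ring carbon that lies between the oxygen and the nitrogen. Everything else is the same in both. The diazo partner is diazomethane each time: methylene carbon C1, central nitrogen N7, terminal nitrogen N8. The other partner is a terminal alkyne, with C2 bearing the hydrogen and C5 bearing the group. Two bonds form, C1-C2 and N8-C5, and no bond breaks outright as drawn. C1-N7 drops to a single bond, and C2-C5 goes from triple to double. The changed group therefore sits directly on a reacting atom: C5 is the atom that takes on the new bond to N8. Each product is a five-membered ring, running C1, C2, C5, N8, N7, with C1 as its methylene, double bonds at C2-C5 and N7-N8, and the group still on C5.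

The zero of both barriers is the separated molecules; the barriers are given in electronic energy, in the gas phase; both levels use one set of geometries, optimised at B3LYP-D3(BJ)/def2-SVP; two barriers that lie 1.0 kcal/mol or less apart count as too close to call.

The 4-(methoxycarbonyl)phenyl member's barrier stands at 16.5 kcal/mol and the oxazol-2-yl member's at 15.3 kcal/mol at B3LYP/def2-SVP: the two lie 1.2 kcal/mol apart, and the oxazol-2-yl member has the lower barrier.

At B3LYP-D3(BJ)/def2-SVP the barrier is 11.7 kcal/mol for the 4-(methoxycarbonyl)phenyl member and 10.7 kcal/mol for the oxazol-2-yl member; with 1.0 kcal/mol between the two, the barriers are too close to call.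

With the change of level the 4-(methoxycarbonyl)phenyl member's barrier moves by -4.8 kcal/mol and the oxazol-2-yl member's by -4.6 kcal/mol; with its sign, as the oxazol-2-yl member's barrier less the 4-(methoxycarbonyl)phenyl member's, the gap reads -1.2 kcal/mol and then -1.0 kcal/mol: a move of 0.2 kcal/mol.

Among 327 counted pairs that 313 reactions of the class form, by size, the median move is 6.9 kcal/mol for a barrier and 0.7 kcal/mol for a gap, and eight gaps of ten move by 1.8 kcal/mol or less; the order that is called at B3LYP/def2-SVP, in 238 pairs, stands at B3LYP-D3(BJ)/def2-SVP in 184, is turned round in 11 and is too close to call in 43; the count takes in this pair too.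

As for a further pair of this class, the estimate of the gap at B3LYP-D3(BJ)/def2-SVP is the gap at B3LYP/def2-SVP, to within 1.8 kcal/mol in eight cases of ten; the barriers themselves move at least twice as far: 6.9 kcal/mol in the median against 0.7 kcal/mol; none of these numbers says how accurate either level is.

This pair's gap moves by 0.2 kcal/mol, within the allowance of 1.8 kcal/mol; the order of the two is called at B3LYP/def2-SVP and too close to call at B3LYP-D3(BJ)/def2-SVP.

How often such an estimate holds was counted on some computed cases of the class; for further cases it may hold less often.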